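In `C=[C:7](N)[N:1](N)[C:5](O)=[O:3]>>C=[C:7](N)[O:3]/[C:5](O)=[N:1]/N`, which bonds have to be made and broken, and what do two kinds of calculation say about the barrier?

The bond to make is C7-O3 and the bond to break is N1-C7. A carbon-oxygen bond forms, a carbon-nitrogen bond breaks, a carbon-nitrogen single bond becomes a double bond and a carbon-oxygen double bond becomes a single bond: this step and the other members of its class, steps that start from one molecule, taken from two public data sets and computed anew, share this pattern of bonds. For the class it counts which bonds change and which of them share an atom, nothing else in the molecule; no member has more than 10 non-hydrogen atoms.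

The reactant is an open chain with N1 at its centre, a nitrogen that carries three neighbours and no hydrogen: C7, C5 and an amino group. C7 is an alkene carbon, joined to a methylene end by a double bond, and it bears a second amino group. C5 bears a hydroxyl group and a double bond to O3, a carbonyl oxygen with no other neighbour. Read along the chain, C7, N1, C5 and O3 stand in a row, with C7 and O3 at its ends. C7 exchanges N1 for O3 as its neighbour. At the saddle point these reacting atoms form a ring of four atoms. The product is an isomer of the reactant: N1-C5 rises to a double bond and C5-O3 drops to a single bond. O3 bridges C7 and C5, and N1 bears C5 and its amino group alone.

On geometries from B3LYP-D3(BJ)/def2-SVP throughout: electronic energies in the gas phase, with barriers from the minimum at the reactant end of the path. This step's barrier reads 67.2 kcal/mol at B3LYP/def2-SVP and 67.4 kcal/mol at B3LYP-D3(BJ)/def2-SVP, a move by +0.2 kcal/mol. For that change the class's median is +0.3 kcal/mol over 122 steps computed alike; eight of ten lie between -0.5 kcal/mol and +1.0 kcal/mol; this step lies inside that span. The class's median move is small, +0.3 kcal/mol, so it is the allowance that counts; the barrier at B3LYP-D3(BJ)/def2-SVP of a next step computed alike is estimated by its barrier at B3LYP/def2-SVP with the class's median added, give or take 0.8 kcal/mol: eight of ten or more of the counted steps lay inside. Left as it stands, this step's 67.2 kcal/mol at B3LYP/def2-SVP lies 0.2 kcal/mol from its barrier at B3LYP-D3(BJ)/def2-SVP; once the median is added the distance is 0.1 kcal/mol (the sum: 67.5 kcal/mol): within the allowance. This step is one of the 122 steps counted.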